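`c1ccc([C:9]([CH:8]=[C:3]=[O:5])=[O:2])cc1.CO[C:7]#[CH:10]>>CO[c:7]1[o:2][c:9](-c2ccccc2)[cH:8][c:3](=[O:5])[cH:10]1`

`c1ccc([C:9]([CH:8]=[C:3]=[O:5])=[O:2])cc1.CS[C:7]#[CH:10]>>CS[c:7]1[o:2][c:9](-c2ccccc2)[cH:8][c:3](=[O:5])[cH:10]1`

The two reactions drawn here belong to one class: read from left to right, each is a [4+2] cycloaddition of an alpha-oxoketene with an alkyne to a 4H-pyran-4-one.

One change separates the two drawings: the methoxy member has a methoxy group on C7 of the alkyne, and the methylthio member has a methylthio group on that same carbon. Everything else is identical. The other molecule is the same in both members: a phenyl ring on C9, C9 double-bonded to O2, then C8 with one hydrogen, then the ketene carbon C3, double-bonded to O5. C8-C3 is a double bond as drawn. The stretch O2, C9, C8, C3 is the four-atom part that reacts. The alkyne has two ends: C7, with the varied group, and C10, with a hydrogen.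

Two bonds form, the same two in both members: O2-C7 and C3-C10. No bond breaks outright; elsewhere only the bond type changes. O2-C9 drops to a single bond, C9-C8 rises to a double bond, C8-C3 drops to a single bond, and the triple bond C7-C10 ends up as a double bond. O5 stays on C3 as a carbonyl oxygen.

Position of the varied group: directly on a reacting atom, C7, one end of the new bond O2-C7.

Each product is a six-membered ring with one ring oxygen and an exocyclic carbonyl. In that ring O2 links C7 and C9, so C7 carries the methoxy or methylthio group right beside the ring oxygen, and C9 carries the phenyl ring on its other side.

No lower barrier is named where the two lie within 1.0 kcal/mol; each structure is optimised at B3LYP-D3(BJ)/def2-SVP, and the harmonic frequencies are computed on it at the same level; the level and the medium stay the same throughout: B3LYP-D3(BJ)/def2-SVP, in the gas phase; for either member a barrier is the height above the separated molecules; the free energies are for 298.15 K, each molecule taken as an ideal gas at 1 atm; at the saddle point the two molecules move as one: of two molecules' translation and rotation only one molecule's is left, and the free energy counts that loss where the electronic energy does not.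

In electronic energy the barrier is 3.0 kcal/mol for the methoxy member and 5.2 kcal/mol for the methylthio member; the gap is 2.2 kcal/mol, and the lower barrier is the methoxy member's.

The methoxy member comes to a barrier of 16.2 kcal/mol in free energy, the methylthio member to one of 18.6 kcal/mol: the methoxy member has the lower one, by 2.4 kcal/mol.

Between electronic energy and free energy the two barriers move by +13.2 kcal/mol (the methoxy member) and +13.4 kcal/mol (the methylthio member): the gap (the methylthio member's barrier less the methoxy member's) goes from +2.2 kcal/mol to +2.4 kcal/mol and so moves by 0.2 kcal/mol.

Across 299 counted pairs of 216 reactions in this class, by size, the median move is 12.7 kcal/mol for a barrier and 0.5 kcal/mol for a gap, and eight gaps of ten move by 0.8 kcal/mol or less; where the gap is called in electronic energy, in 196 pairs, the order holds in free energy in 170, turns in none and is too close to call in 26; this pair is among those counted.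

With a further pair of the class in view, the gap in electronic energy stands for the gap in free energy, give or take 0.8 kcal/mol in eight cases of ten; the barriers themselves move at least twice as far: 12.7 kcal/mol in the median against 0.5 kcal/mol; none of these numbers says how accurate the harmonic treatment is.

This pair's own move of the gap, 0.2 kcal/mol, lies within the 0.8 kcal/mol of eight in ten; the order of the two holds, with the methoxy member the lower in electronic energy as in free energy.

How often such an estimate holds was counted on some computed cases of the class; for further cases it may hold less often.

Outside that comparison, on the same geometries, the more reliable ωB97M-V/def2-TZVP gives electronic barriers of 9.9 kcal/mol for the methoxy member and 13.2 kcal/mol for the methylthio member.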